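Which bonds have to be made and which broken, atom by atom, in `FC(F)(F)OC[C@@:8]1([Cl:3])[N:6]=[N:1]1>>FC(F)(F)OC[C:8][Cl:3].[N:6]#[N:1]`?

The step drawn here, read from left to right, is a loss of dinitrogen from a diazirine to a carbene.

Which bonds change partners? C8-N6 and C8-N1 break. No bond forms between atoms that stand apart in the reactant.

What does the reactant look like around these bonds? The diazirine `FC(F)(F)OC[C:8]1([Cl:3])[N:6]=[N:1]1` holds a three-membered ring of one carbon and two nitrogens, C8, N6 and N1, with a double bond between the two nitrogens. Neither nitrogen carries a substituent.

What else sits on C8? It bears the chlorine Cl3 and a methylene carbon. That methylene carbon is bonded to an oxygen, and the oxygen carries a trifluoromethyl group. C8 has no hydrogen.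

What stands on the right-hand side? There are two molecules. N6 and N1 make up the dinitrogen `[N:6]#[N:1]`, in which N6-N1 is drawn as a triple bond. The carbene `FC(F)(F)OC[C:8][Cl:3]` has C8 with two neighbours, Cl3 and the methylene carbon.

A solvent model enters by single points alone, on the geometries optimised in the gas phase; every barrier is taken from the reactant at its lowest located minimum; one level serves throughout, B3LYP-D3(BJ)/def2-SVP, and the energies are electronic. For this step a barrier of 31.3 kcal/mol in a conductor-like polarizable continuum model of acetonitrile stands beside one of 32.2 kcal/mol in the SMD (solvation model based on density) continuum model of acetonitrile, and the shift is +0.9 kcal/mol. With 105 steps of this class counted, the same change of model shifts the barrier by +0.6 kcal/mol in the median, and by +0.1 kcal/mol to +1.0 kcal/mol in eight of ten; this step is one of the counted; it lies within that span. Turning to a further step of this class, its barrier in the conductor-like model of acetonitrile plus 0.6 kcal/mol stands for the one in the SMD model of acetonitrile, in most cases within 0.5 kcal/mol, the span's greatest distance from the median; that margin is on the change of model alone; more than half of the median shift is margin here (0.5 kcal/mol of 0.6 kcal/mol): the direction carries to a further step, the size much less so. Carried out on this step, the rule gives 31.3 kcal/mol plus 0.6 kcal/mol, that is 31.9 kcal/mol, beside 32.2 kcal/mol computed in the SMD model of acetonitrile, so that 0.3 kcal/mol lies between the two, inside the margin; without the 0.6 kcal/mol of the rule the gap is 0.9 kcal/mol.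

How often such an estimate holds was counted on some computed cases of the class; for further cases it may hold less often.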